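Student: What happens when `COC[C@@H](C)C=O` falls apart into three molecules, and how high would somebody who sees only the structures put the climb?

Tutor: The forecaster thought at once of a neutral fragmentation within a ring of reacting atoms. Let me lay out the drawing before I go on with its reasoning. The labelled reaction is `COC[C@H:2]([CH:9]=[O:3])[CH3:4]>>[O+:3]#[C-:9].COC[CH:2]=[CH2:4].[H][H]`. The formyl carbon C9 carries H9 and the oxygen O3, and it hangs on C2. C2 also carries the methyl carbon C4, which holds H4, and a methoxymethyl group. Three bonds are given up: C2-C9 breaks, C9-H9 breaks and C4-H4 breaks. One bond comes in return: H4-H9 forms. The products are `[C-:9]#[O+:3]`, `[CH2:4]=[CH:2]COC` and `[H][H]`. The atoms H9, C9, C2, C4 and H4 close a ring of five at the transition state.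

Now the reasoning. The forecaster assumed that the methoxymethyl group would be a spectator. It reasoned that the one new bond could not pay for the three lost bonds until the very end of the path. The barrier was therefore expected to stand above that of ordinary retro-ene reactions. The forecaster judged the reaction to cost energy overall, and it concluded that the transition state should lie past the midpoint of the bond changes. The bond from C4 to H4 was expected to be stretched toward the midpoint of its rupture. The bond between the two hydrogens should already be there in good part, the forecaster thought, yet it should still exceed its length in the free molecule.

Next, the geometry from the calculation. The two ends of the path have C4-H4 measuring 1.10 Å at the reactant end of the path and H4-H9 measuring 0.76 Å at the product end of the path. The saddle point shows H4-H9 at 0.92 Å and C9-H9 at 1.62 Å and C4-H4 at 1.54 Å and C2-C9 at 2.18 Å at the transition state. A note on terms comes here: bond orders are Wiberg bond orders in the IAO basis and charges are IAO charges, at B3LYP-D3(BJ)/def2-SVP. By that count, on average the four forming and breaking bonds stand at 62% of their change in bond order at the transition state. On the course of the reaction, the path runs in one stage, and the calculation gives a synchronicity of 0.96 at the transition state.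

For the energies one convention applies: what follows is electronic energy at ωB97M-V/def2-TZVP on geometries from B3LYP-D3(BJ)/def2-SVP in the gas phase wherever nothing else is named, with each barrier counted from the minimum at the reactant end of the path. The calculation gives a 79.5 kcal/mol barrier in electronic energy above the minimum at the reactant end of the path at ωB97M-V/def2-TZVP//B3LYP-D3(BJ)/def2-SVP in the gas phase. For the whole change it gives a reaction energy of 37.5 kcal/mol in electronic energy between the minima at the two ends of the path at ωB97M-V/def2-TZVP//B3LYP-D3(BJ)/def2-SVP in the gas phase.

Now the guesses, one at a time. On the climb: the blind forecast of 80.0 kcal/mol for the barrier in electronic energy above the minimum at the reactant end of the path at ωB97M-V/def2-TZVP//B3LYP-D3(BJ)/def2-SVP in the gas phase came out 0.5 kcal/mol too high, which counts as a hit. On where the saddle point lies: the blind forecast that the transition state would be late holds: this is a late transition state. On the bond between the hydrogens: the blind forecast of 1.02 Å for H4-H9 at the transition state came out 0.10 Å too long, which counts as a hit. On the methyl bond to hydrogen: the forecast of 1.45 Å for C4-H4 came out 0.09 Å too short, which counts as a hit.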